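`c1ccc([N+:8](=[CH2:7])[O-:3])cc1.O=C[CH:2]=[CH2:6]`

The dipole partner is `[CH2:7]=[N+:8]([O-:3])c1ccccc1`: a phenyl on N8, a bare methylene at C7 and the negatively charged oxygen O3. It meets an alkene with a bare methylene end, C6, and a substituted carbon, C2. In one member the alkene is `[CH2:6]=[CH:2]C=O`, with a formyl group on C2; in the other it is `[CH2:6]=[CH:2]OC`, with a methoxy group on C2. The formyl reaction as drawn is `c1ccc([N+:8](=[CH2:7])[O-:3])cc1.O=C[CH:2]=[CH2:6]>>O=C[C@@H:2]1[CH2:7][N:8](c2ccccc2)[O:3][CH2:6]1`, and the methoxy reaction carries the same labels. The bonds to make are C7-C2 and O3-C6, and a ring of five atoms closes: C2, C7, N8, O3 and C6. So the one change sits directly on an atom that gains a bond.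

What should that one group do? The forecaster reasoned that the formyl group would lower the alkene's empty orbital and let the nitrone reach the transition state easily. The forecaster expected the methoxy group to raise the alkene's filled orbital and to favour O3 bonding to C2. The forecaster reasoned that the connectivity as drawn would weaken the strongest donor-acceptor interaction in the methoxy member. The forecaster expected the formyl member to have the clearly lower barrier and guessed a size for the gap.

Unless the sentence names something else, read every energy as electronic energy at ωB97M-V/def2-TZVP on geometries from B3LYP-D3(BJ)/def2-SVP in the gas phase and every barrier as measured from the separated molecules. The blind forecast that the formyl member would have the lower barrier holds: the barrier in electronic energy above the separated molecules at ωB97M-V/def2-TZVP//B3LYP-D3(BJ)/def2-SVP in the gas phase for the formyl member, 5.4 kcal/mol, is lower than that for the methoxy member, 15.9 kcal/mol. On the size of the gap, the blind forecast of 5.0 kcal/mol for the gap by which the formyl member would lie below the other, both barriers taken in electronic energy above the separated molecules at ωB97M-V/def2-TZVP//B3LYP-D3(BJ)/def2-SVP in the gas phase, came out 5.5 kcal/mol too small. Going from formyl to methoxy on C2, the barrier in electronic energy above the separated molecules at ωB97M-V/def2-TZVP//B3LYP-D3(BJ)/def2-SVP in the gas phase of the methoxy member lies 10.5 kcal/mol above that of the formyl member.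

Now to each member's transition state. The group sits on C2, and the bond to ask about next is C7-C2. C7-C2 at the transition state of the methoxy member, 2.13 Å, is shorter than that bond at the transition state of the formyl member, 2.27 Å. Bond orders are Wiberg bond orders in the IAO basis, at B3LYP-D3(BJ)/def2-SVP. For that bond, the share of its change in bond order that C7-C2 has made at the transition state of the formyl member, 33%, is smaller than that at the transition state of the methoxy member, 43%.

The partner bond, O3-C6, forms at the neighbour of C2 on the alkene. There, the share of its change in bond order that O3-C6 has made at the transition state of the formyl member, 41%, and that at the transition state of the methoxy member, 37%, are about the same. As a distance, O3-C6 at the transition state of the formyl member, 2.02 Å, is shorter than that bond at the transition state of the methoxy member, 2.11 Å. Taking each member as a whole, the transition state of the formyl member is early, and the transition state of the methoxy member is central.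

Where the step ends is the next question. The reaction energy in electronic energy between the separate, relaxed molecules of the two sides at ωB97M-V/def2-TZVP//B3LYP-D3(BJ)/def2-SVP in the gas phase for the methoxy member, -34.1 kcal/mol, is higher than that for the formyl member, -35.9 kcal/mol. The barriers can also be read with the method behind the geometries. The barrier in electronic energy above the separated molecules at B3LYP-D3(BJ)/def2-SVP in the gas phase for the formyl member, 0.5 kcal/mol, is lower than that for the methoxy member, 10.1 kcal/mol.

And the O3-C6 distance at the transition state: does it go along with the barrier here?

In this pair the lower barrier in electronic energy above the separated molecules at ωB97M-V/def2-TZVP//B3LYP-D3(BJ)/def2-SVP in the gas phase goes with the shorter O3-C6 distance at the transition state.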